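I start with the drawing: `C/[CH:7]=[CH:1]/[CH:2]=[CH2:8].CN(C)C(=O)[CH:5]=[CH2:9]>>CN(C)C(=O)[C@@H:5]1[CH2:8][CH:2]=[CH:1][C@H:7](C)[CH2:9]1`. The methyl group sits on C7, one end of the diene. The dimethylamide group sits on C5, one carbon of the alkene in `CN(C)C(=O)[CH:5]=[CH2:9]`. C8 and C9 are methylene ends and carry no group. Two bonds form, C8-C5 and C7-C9, and a ring of six closes. C2-C1 rises to a double bond. C8-C2 drops to a single bond, C1-C7 drops to a single bond, and C5-C9 drops to a single bond.

Now the one change. The methoxy member has the diene `CO/[CH:7]=[CH:1]/[CH:2]=[CH2:8]`, with a methoxy group on C7. The dienophile stays as it was. The varied group sits directly on an atom that gains a bond. My question is plain: what does this swap do to the barrier?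

The forecaster reasoned that the dimethylamide group would draw electron density from the alkene. It reasoned that the diene would supply the electrons. The forecaster thought a methoxy group on C7 would be a strong donor and would raise the diene's highest occupied orbital. It thought a methyl group would be only a weak donor. The forecaster expected the methoxy diene to have the lower barrier. It also guessed a figure for the gap.

Unless something else is named, barriers are counted from the separated molecules and given in electronic energy, in the gas phase, at ωB97M-V/def2-TZVP//B3LYP-D3(BJ)/def2-SVP. On the direction, the blind forecast that the methoxy member would have the lower barrier does not hold: the barrier in electronic energy above the separated molecules at ωB97M-V/def2-TZVP//B3LYP-D3(BJ)/def2-SVP in the gas phase for the methoxy member, 18.5 kcal/mol, is higher than that for the methyl member, 17.3 kcal/mol. The blind forecast of 4.0 kcal/mol for the gap by which the methoxy member would lie below the other, both barriers taken in electronic energy above the separated molecules at ωB97M-V/def2-TZVP//B3LYP-D3(BJ)/def2-SVP in the gas phase, came out 5.2 kcal/mol too large. Between the two members, the barrier in electronic energy above the separated molecules at ωB97M-V/def2-TZVP//B3LYP-D3(BJ)/def2-SVP in the gas phase of the methoxy member lies 1.2 kcal/mol above that of the methyl member.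

I go to the transition states next, and I take the changed atom as my starting point. I need one convention for that. By bond order is meant the Wiberg bond order in the IAO basis, by charge the IAO charge, at B3LYP-D3(BJ)/def2-SVP. At the atom that carries the varied group, the charge on C7 at the transition state of the methyl member, -0.09 e, is more negative than that at the transition state of the methoxy member, 0.10 e.

The bond I ask about now is C7-C9, and its other end is C9. In the calculation, the methyl member shows a charge of -0.25 e on C9 at the transition state of the methyl member, and the methoxy member shows a charge of -0.27 e on C9 at the transition state of the methoxy member.

I turn to the other new bond, C8-C5, and to the progress of both. The two members are about the same in the mean share of their change in bond order that the two forming bonds have made, the charge on C8 and the charge on C5, all at the transition state.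

How evenly do the two forming bonds change? The synchronicity at the transition state of the methoxy member, 0.91, is larger than that at the transition state of the methyl member, 0.83.

Where on the path do these transition states stand? The transition state is early in both members.

Where does the step end? The reaction energy in electronic energy between the separate, relaxed molecules of the two sides at ωB97M-V/def2-TZVP//B3LYP-D3(BJ)/def2-SVP in the gas phase for the methyl member, -46.0 kcal/mol, is lower than that for the methoxy member, -42.4 kcal/mol.

I have one pair of barriers left to look at, and in the calculation the barrier in electronic energy above the separated molecules at B3LYP-D3(BJ)/def2-SVP in the gas phase for the methyl member, 10.9 kcal/mol, is lower than that for the methoxy member, 12.2 kcal/mol.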